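`C=[C:1]([OH:7])/[CH:8]=[C:2](\N)O`

Four atoms make up the ring in which everything happens here: C1, C8, C2 and O7. In the starting material `C=[C:1]([OH:7])/[CH:8]=[C:2](\N)O` the hydroxyl oxygen O7 is bonded to C1, C1 is bonded to C8, and C8 is doubly bonded to C2. C2 already carries an amino group and a hydroxyl group of its own. C1 also has a double bond to a terminal methylene carbon, which stays where it is.

The product is `C=[C:1]=[CH:8][C:2](N)(O)[OH:7]`. The hydroxyl group has moved across: the C1-O7 bond breaks and the C2-O7 bond forms. C2 ends up with four single bonds, to the nitrogen, to two oxygens and to C8. The C2-C8 bond drops to a single bond, and the C1-C8 bond rises to a double bond. C1 now holds two double bonds, one to the methylene carbon and one to C8, which makes the carbon chain an allene. The whole reaction reads `C=[C:1]([OH:7])/[CH:8]=[C:2](\N)O>>C=[C:1]=[CH:8][C:2](N)(O)[OH:7]`.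

So a hydroxyl group hops from one end of a three-carbon unit to the other, and the path takes it through a ring of four atoms. What does such a hop cost? Where on the way does the top of the hill lie? How do the two carbon-oxygen distances stand at the places along the path where we can look in?

Two conventions are needed to read what comes next. For the energies, what follows is electronic energy at B3LYP-D3(BJ)/def2-SVP in the gas phase wherever nothing else is named, with each barrier counted from the minimum at the reactant end of the path. For the bonding, the charges are IAO charges and the bond orders are of Wiberg's kind, in the IAO basis.

Start near the reactant end and look at O7, at the carbon it is attached to and at the carbon it is heading for. The calculation finds that at 23% of the stretch of the path in which the bonds change the electronic energy at B3LYP-D3(BJ)/def2-SVP in the gas phase is 52.3 kcal/mol above the minimum at the reactant end of the path, with C2-O7 at 2.07 Å (bond order 0.16), C1-O7 at 1.51 Å (0.87).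

The next thing to look for is the top of the path, and how O7 is shared between its two carbons there. On the location, the transition state comes at 53% of the stretch of the path in which the bonds change. Looking in at that place, at 53% of the stretch of the path in which the bonds change the electronic energy at B3LYP-D3(BJ)/def2-SVP in the gas phase is 69.0 kcal/mol above the minimum at the reactant end of the path, with C2-O7 at 1.84 Å (bond order 0.46), C1-O7 at 1.82 Å (0.47). As a description of this saddle point, judged by how far the bond changes have come, the transition state is central.

How do the two carbon-oxygen bonds pace themselves along the way? For the new bond, C2-O7 is half changed at 54% of the stretch of the path in which the bonds change. For the old one, C1-O7 is half changed at 50% of that stretch. On the overall form of the journey, the path has a single stage.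

Now the cost of the hop. The optimised path has a 69.0 kcal/mol barrier in electronic energy above the minimum at the reactant end of the path at B3LYP-D3(BJ)/def2-SVP in the gas phase. A single-point check on the same geometries returns a 67.2 kcal/mol barrier in electronic energy above the minimum at the reactant end of the path at ωB97M-V/def2-TZVP//B3LYP-D3(BJ)/def2-SVP in the gas phase.

What remains is the far side of the hill. Here the things to look at are the distance from O7 to the allene carbon C1 that it has left, the state of its bond to C2, and the energy at which the molecule stands once the bond changes are over. In the computed path, at 100% of the stretch of the path in which the bonds change the electronic energy at B3LYP-D3(BJ)/def2-SVP in the gas phase is 37.7 kcal/mol above the minimum at the reactant end of the path, with C2-O7 at 1.48 Å (bond order 0.87), C1-O7 at 2.29 Å (0.03).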